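Bonds first, read straight off the drawing of the cobalt hydride with its alkene and the alkyl that follows: `[CoH:4]<-1(<-[CH2:3]=[CH:1]1[C@H]1[C@H](CO)N=C(c2ccc(OC)cc2)O1)(<-[P:2](C)(C)C)(<-[C-]#[O+])<-[C-]#[O+]>>[Co:4](<-[P:2](C)(C)C)(<-[C-]#[O+])([C@H:1]([CH3:3])[C@@H]1OC(c2ccc(cc2)OC)=N[C@H]1CO)<-[C-]#[O+]`

C3-H4 forms while Co4-H4 and Co4-C3 turn into an agostic contact. The step is an insertion of an alkene into a cobalt-hydrogen bond that gives the branched alkyl. In the starting complex Co4 bears trimethylphosphine and two carbon monoxide ligands. The alkene carbon C1 carries the oxazoline ring, and that ring holds a hydroxymethyl group and a methoxyphenyl group. The source of the geometries and energies is the neural network potential OrbMol v2; OrbMol v2 imitates ωB97M-V/def2-TZVPD, and a small network trained at this level on like steps corrected energies and geometries alike. On Co4, P2 starts opposite H4, and at the end it stands beside H4. At the start the alkene lies across the line from Co4 to H4, so its turn is part of the climb. The drawing omits it, but at the end H4 and C3 are still held by Co4, an agostic contact.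

The forecaster saw the drawing, the kind of step, the method and a note on the starting form, and no number. The forecaster read the start as a crowded, electron-rich metal hydride, with the strongly donating phosphine weakening the bond to H4 and making that hydrogen more hydridic. It judged the turn of the alkene cheap, a cost that merged into the path. It reasoned that H4 moved onto C3 while C1 stayed on cobalt, which put a heavily substituted carbon bearing the oxazoline ring beside the phosphine and brought some strain. It still expected an easy climb, as hydride shifts on late metals tend to be. It judged the product electron-poor, with an open site only partly filled by the new methyl group. Weighing a strong metal-hydrogen bond and the alkene pi bond against the new carbon-hydrogen and weak metal-alkyl bonds, it expected a step almost thermoneutral, perhaps slightly uphill. It pictured the saddle point shaped like that product, with H4 still held tightly.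

What does the climb cost? Gas-phase electronic energy is meant, measured from the starting form. The calculation puts the top at a saddle point 9.4 kcal/mol above the start. The barrier is that of one starting conformer. The guess for the barrier, 13.0 kcal/mol, lay 3.6 kcal/mol too high. Now the end of the step. The second minimum sits 3.0 kcal/mol above the first. The guess of 2.0 kcal/mol for end minus start proved 1.0 kcal/mol too low. The product form then faces 6.4 kcal/mol for the reverse step. The electronic energies include no zero-point energy, and a hydrogen moves in this step.

Next, the lengths around the moving hydrogen. At the transition state C3-H4 is 1.67 Å, in the product form 1.16 Å. The guess for C3-H4 in the transition state, 1.68 Å, lay 0.01 Å too long. Co4-H4 runs from 1.46 Å through 1.49 Å in the transition structure to 1.76 Å. On Co4-H4 at the transition state the forecaster said 1.52 Å, which is 0.03 Å too long. Then the metal and the alkene carbons. Co4-C3 moves from 2.06 Å through 2.11 Å in the transition structure to 2.22 Å. Co4-C1 passes from 2.08 Å at the transition state to 1.95 Å in the product form. In the reactant form C1-C3 is 1.40 Å, at the saddle point 1.40 Å, in the product form 1.50 Å. Angles next: the angle C1-Co4-H4 is 90° at the transition state, and at the saddle point the angle Co4-H4-C3 comes to 84°. On the phosphine side, at the transition state Co4-P2 measures 2.17 Å; it is 2.22 Å in the reactant form and 2.19 Å in the product form. The complex was taken as a singlet at all three points. Forms with the ligands rearranged were not computed. No other reactive group of the molecule was examined. Which carbon ends on cobalt was set by the drawing and not found by the calculation.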